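`Br[C:8]#[N+:1][O-:9].N#CC/[N:4]=[CH:5]/c1ccccc1>>N#CC[N:4]1[C:8](Br)=[N:1][O:9][C@H:5]1c1ccccc1`

`FC(F)(F)[C:8]#[N+:1][O-:9].N#CC/[N:4]=[CH:5]/c1ccccc1>>N#CC[N:4]1[C:8](C(F)(F)F)=[N:1][O:9][C@@H:5]1c1ccccc1`

The two reactions shown share their class: either one, taken from left to right as drawn, is a 1,3-dipolar cycloaddition of a nitrile oxide to an imine.

Same in both reactions: the imine on the left-hand side, one molecule with a double bond N4-C5, a phenyl ring on C5 and a cyanomethyl group on N4. Next to it stands the nitrile oxide, a chain of three atoms, C8, N1 and O9, with C8 triple-bonded to N1, a positive formal charge on N1 and a negative one on O9.

Right-hand side of each: one molecule built on a ring of five atoms, running N4, C8, N1, O9, C5 and closing back on N4. It carries no formal charges.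

Bond bookkeeping, once for both members. New on the right: C8-N4 and O9-C5. C8-N1 is a triple bond on the left and a double bond on the right. N4-C5 drops to a single bond. Those two pairs of atoms stay joined, so no pair comes apart anywhere in the drawing.

The one thing changed between members is the group on C8: a bromine atom in the bromo member, and in the trifluoromethyl member a trifluoromethyl group, joined through its own carbon. On the left-hand side it sits directly on C8, the nitrile oxide's carbon, an atom whose bonds change. On the right-hand side it is still on C8, now a ring atom between N4 and N1.

Only the level changes; the reaction energies stay electronic and in the gas phase; both reaction energies are defined alike: the difference between the separate, relaxed molecules of the two sides, with the left-hand side subtracted; the same structures, those optimised at B3LYP-D3(BJ)/def2-SVP, are used at both levels; lower means further towards the negative; at 1.0 kcal/mol or less apart, two reaction energies are too close to call.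

The bromo member has a reaction energy of -32.9 kcal/mol at B3LYP/def2-SVP, the trifluoromethyl member one of -31.2 kcal/mol: the bromo member is lower in reaction energy by 1.7 kcal/mol.

At B3LYP-D3(BJ)/def2-SVP the bromo member shows a reaction energy of -41.1 kcal/mol, the trifluoromethyl member one of -39.3 kcal/mol; the bromo member's reaction energy is the lower of the two, by 1.8 kcal/mol.

The difference, the trifluoromethyl member's reaction energy less the bromo member's, is itself a reaction energy: that of a formal exchange, the trifluoromethyl member's reaction run forwards and the bromo member's run backwards.

The shifts from B3LYP/def2-SVP to B3LYP-D3(BJ)/def2-SVP are -8.2 kcal/mol (the bromo member) and -8.1 kcal/mol (the trifluoromethyl member); the difference was +1.7 kcal/mol and becomes +1.8 kcal/mol: a change of 0.1 kcal/mol.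

Within the class (81 counted pairs from 67 reactions), 1.4 kcal/mol is the median size of a difference's change, 7.3 kcal/mol that of a reaction energy's shift; in eight pairs out of ten the change is 2.0 kcal/mol or less; a lower member can be named at B3LYP/def2-SVP in 59 pairs: at B3LYP-D3(BJ)/def2-SVP the same member is lower in 54, the other in none, and the call is too close in 5; this pair is one of the pairs counted for the class.

For one more pair from the class, the difference at B3LYP-D3(BJ)/def2-SVP can be put equal to the one at B3LYP/def2-SVP, a rule that is off by 2.0 kcal/mol or less eight times out of ten; in 54 of the 59 ranked pairs the lower member stays the same; for a single reaction energy the median shift is 7.3 kcal/mol: at least twice a difference's 1.4 kcal/mol; the accuracy of either level is not what these counts test.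

This pair: a change of 0.1 kcal/mol in the difference, within the 2.0 kcal/mol that covers eight pairs in ten; at B3LYP/def2-SVP as at B3LYP-D3(BJ)/def2-SVP, the lower reaction energy belongs to the bromo member.

How often such an estimate holds was counted on some computed cases of the class; for further cases it may hold less often.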